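Look at this reaction before anything else: `C[Si](C)(C)[C:9](C)=[N+:7]=[N-:1].Cl[C:4]#[CH:3]>>C[Si](C)(C)[C@:9]1(C)[N:7]=[N:1][C:4](Cl)=[CH:3]1`. What sits on the reacting atoms? C9 carries a methyl group and a trimethylsilyl group and is joined to N7, which bears a formal positive charge; N1, at the end of the chain, bears a formal negative charge. On the other partner, C4 carries the chlorine and C3 carries one hydrogen. Now read across the arrow. C9-C3 forms and N1-C4 forms, two new bonds, and with N7 between C9 and N1 a five-membered ring closes. C9-N7 drops to a single bond. C3-C4 is drawn triple on the left and double on the right. As drawn, from left to right, this step is a 1,3-dipolar cycloaddition of a diazo compound to an alkyne.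

You have the structures, so what is still open? How high is the barrier, and how far does that number differ from one level of theory to another? And what is the reaction energy at each level?

Here is the ground for all that comes next. The saddle point and the minima on both sides were optimised at B3LYP-D3(BJ)/def2-SVP, and at that saddle point the reacting atoms form a ring of five atoms. Every other level you meet today is a single point on those geometries. Keep one convention in mind: barriers are counted from the separated molecules; unless something else is named they are given in electronic energy, in the gas phase, at B3LYP-D3(BJ)/def2-SVP.

How high is the step at the level of the geometry? The calculation gives a 10.8 kcal/mol barrier in electronic energy above the separated molecules at B3LYP-D3(BJ)/def2-SVP in the gas phase. And the whole step, from the two molecules to the ring? It comes out with a reaction energy of -62.7 kcal/mol in electronic energy between the separate, relaxed molecules of the two sides at B3LYP-D3(BJ)/def2-SVP in the gas phase.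

What do you find if you keep the functional and change the basis set? On those geometries you now meet a 12.9 kcal/mol barrier in electronic energy above the separated molecules at B3LYP-D3(BJ)/def2-TZVP//B3LYP-D3(BJ)/def2-SVP in the gas phase. In electronic energy in the gas phase, the change from B3LYP-D3(BJ)/def2-SVP to B3LYP-D3(BJ)/def2-TZVP//B3LYP-D3(BJ)/def2-SVP raises the barrier, counted from the separated molecules, by 2.1 kcal/mol. The step as a whole then shows a reaction energy of -57.1 kcal/mol in electronic energy between the separate, relaxed molecules of the two sides at B3LYP-D3(BJ)/def2-TZVP//B3LYP-D3(BJ)/def2-SVP in the gas phase.

Now change the functional and keep that basis set. You read a 12.1 kcal/mol barrier in electronic energy above the separated molecules at PBE0-D3(BJ)/def2-TZVP//B3LYP-D3(BJ)/def2-SVP in the gas phase. In electronic energy in the gas phase, the change from B3LYP-D3(BJ)/def2-SVP to PBE0-D3(BJ)/def2-TZVP//B3LYP-D3(BJ)/def2-SVP raises the barrier, counted from the separated molecules, by 1.3 kcal/mol. Beside it stands a reaction energy of -67.9 kcal/mol in electronic energy between the separate, relaxed molecules of the two sides at PBE0-D3(BJ)/def2-TZVP//B3LYP-D3(BJ)/def2-SVP in the gas phase.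

One level remains, with a functional and a basis set of its own. What does it give? Here you get a 14.2 kcal/mol barrier in electronic energy above the separated molecules at ωB97X-D/6-311+G(d,p)//B3LYP-D3(BJ)/def2-SVP in the gas phase. In electronic energy in the gas phase, the change from B3LYP-D3(BJ)/def2-SVP to ωB97X-D/6-311+G(d,p)//B3LYP-D3(BJ)/def2-SVP raises the barrier, counted from the separated molecules, by 3.4 kcal/mol. For the step as a whole, the calculation gives a reaction energy of -66.4 kcal/mol in electronic energy between the separate, relaxed molecules of the two sides at ωB97X-D/6-311+G(d,p)//B3LYP-D3(BJ)/def2-SVP in the gas phase.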